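How high is the barrier of this step, and from where do I count it?

Start with the drawing, before any energy: `C1CC1/[CH:4]=[CH:6]/[CH:1]=[CH2:9].O=C[C:7](F)=[CH2:2]>>O=C[C@@:7]1(F)[C@@H:4](C2CC2)[CH:6]=[CH:1][CH2:9][CH2:2]1`. On the left, C4 carries the cyclopropyl group, C7 carries a fluorine atom and the formyl group, and C9 and C2 are the two methylene ends.

As drawn, from left to right, this step is a Diels-Alder reaction.

Two bonds form, C9-C2 and C4-C7, and a ring of six atoms closes. C1-C6 rises to a double bond, while C9-C1, C6-C4 and C2-C7 each drop to a single bond. The transition state is endo, with formyl as the reference group, and s-cis.

The forecaster reasoned that the formyl group on C7 would activate the dienophile strongly and that the fluorine would take a little of that back. It thought that the cyclopropyl group on C4 would act as a mild donor and speed the reaction. It argued that groups on both partners at the C4-C7 end would push the barrier somewhat above that of a simple diene with an enal. The forecaster reasoned that trading two pi bonds for two sigma bonds would make the ring closure strongly exothermic, and that the fluorine and the cyclopropyl group would cost a little of that.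

Now one convention, said once: unless the sentence names something else, read every energy as electronic energy at ωB97M-V/def2-TZVP on geometries from B3LYP-D3(BJ)/def2-SVP in the gas phase and every barrier as measured from the separated molecules. The calculation gives a barrier of 15.5 kcal/mol at ωB97M-V/def2-TZVP//B3LYP-D3(BJ)/def2-SVP in the gas phase, in electronic energy, above the separated molecules. The blind forecast of 17.0 kcal/mol for the barrier in electronic energy above the separated molecules at ωB97M-V/def2-TZVP//B3LYP-D3(BJ)/def2-SVP in the gas phase turned out 1.5 kcal/mol too high, which counts as a hit.

That count starts from the separated molecules. The two partners also form a complex, and the count can start there as well. The same saddle point also has a barrier of 17.7 kcal/mol at ωB97M-V/def2-TZVP//B3LYP-D3(BJ)/def2-SVP in the gas phase, in electronic energy, above the complex of the two partners. Counted from the complex of the two partners the barrier in electronic energy at B3LYP-D3(BJ)/def2-SVP in the gas phase is 4.8 kcal/mol higher than counted from the separated molecules. Keep basis-set superposition in mind: with a double-zeta basis, partners that sit close use each other's basis functions, so the complex and the saddle point both come out a few kcal/mol too low relative to the separated molecules.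

So much for the starting point. The second question is the method. Keeping the structures of the saddle point and of the minima on both sides as B3LYP-D3(BJ)/def2-SVP gave them, the barrier in electronic energy above the separated molecules in the gas phase is 6.7 kcal/mol at B3LYP-D3(BJ)/def2-SVP, 10.2 kcal/mol at M06-2X/6-31G(d), 8.6 kcal/mol at PBE0-D3(BJ)/def2-TZVP and 15.5 kcal/mol at ωB97M-V/def2-TZVP. Set against the source of the geometries, going from B3LYP-D3(BJ)/def2-SVP to M06-2X/6-31G(d)//B3LYP-D3(BJ)/def2-SVP, in electronic energy in the gas phase, raises the barrier, counted from the separated molecules, by 3.5 kcal/mol. Likewise, going from B3LYP-D3(BJ)/def2-SVP to PBE0-D3(BJ)/def2-TZVP//B3LYP-D3(BJ)/def2-SVP, in electronic energy in the gas phase, raises the barrier, counted from the separated molecules, by 1.9 kcal/mol.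

Where does the step lead? The path ends with a -40.6 kcal/mol reaction energy at ωB97M-V/def2-TZVP//B3LYP-D3(BJ)/def2-SVP in the gas phase, in electronic energy, between the minima at the two ends of the path. The step also shows a -34.7 kcal/mol reaction energy at B3LYP-D3(BJ)/def2-SVP in the gas phase, in electronic energy, between the minima at the two ends of the path. The calculation adds a -46.0 kcal/mol reaction energy at ωB97M-V/def2-TZVP//B3LYP-D3(BJ)/def2-SVP in the gas phase, in electronic energy, between the separate, relaxed molecules of the two sides. The blind forecast of -36.0 kcal/mol for the reaction energy in electronic energy between the separate, relaxed molecules of the two sides at ωB97M-V/def2-TZVP//B3LYP-D3(BJ)/def2-SVP in the gas phase turned out 10.0 kcal/mol too high.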